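`c1ccc([CH:8]=[N+:6]=[N-:7])cc1.NC(=O)[CH:2]=[CH2:3]`

The bonds to be made are C8-C2 and N7-C3, and none has to be broken outright, in the reaction `c1ccc([CH:8]=[N+:6]=[N-:7])cc1.NC(=O)[CH:2]=[CH2:3]>>NC(=O)[C@@H:2]1[C@H:8](c2ccccc2)[N:6]=[N:7][CH2:3]1`. As drawn, from left to right, this step is a 1,3-dipolar cycloaddition of a diazo compound to an alkene.

The diazo partner, phenyldiazomethane, has a chain of three heavy atoms: C8, N6 and N7. C8 carries a phenyl ring and one hydrogen and is double-bonded to N6, which bears the formal positive charge. N7, at the end of the chain, bears the formal negative charge and is also double-bonded to N6. The alkene partner, acrylamide, has its double bond between C2 and C3. C2 carries one hydrogen and a primary amide group, attached through the carbonyl carbon, while C3 is an unsubstituted methylene end. The labels fix how the partners are joined: the phenyl-bearing carbon C8 bonds to the amide-bearing carbon C2, and the terminal nitrogen N7 bonds to the methylene end C3. C8-N6 drops to a single bond, and C2-C3 drops to a single bond. Between N7 and N6 the drawing has a double bond on both sides of the arrow, and the two formal charges of the diazo partner are absent from the product. Neither the phenyl ring nor the amide group has a bond among those that change. New in the product is a five-membered ring of C2, C3, N7, N6 and C8, with the nitrogen-nitrogen double bond inside it. C8 now bears the phenyl ring, C2 bears the amide group on the neighbouring ring carbon, and the drawing gives a defined configuration at both.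

Both barriers count from the separated molecules, at B3LYP-D3(BJ)/def2-SVP in the gas phase, with geometries and harmonic frequencies of that level; in this class two molecules meet at the saddle point. Zero-point energy is what a molecule's vibrations keep at absolute zero; a barrier takes in its change from starting point to saddle point. A correction of +1.7 kcal/mol leads from 8.5 kcal/mol in electronic energy to 10.2 kcal/mol with zero-point energy. 641 reactions counted for the class: a median correction of +1.6 kcal/mol, four in five between +1.2 kcal/mol and +2.0 kcal/mol. Among these reactions a correction of +1.6 kcal/mol brought the electronic barrier to the one with zero-point energy, within a margin of 0.4 kcal/mol, in at least four cases in five. Here: 8.5 kcal/mol plus 1.6 kcal/mol makes 10.1 kcal/mol, against 10.2 kcal/mol computed: 0.1 kcal/mol apart, inside the margin.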